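How high is the barrier for losing dinitrogen from this bicycle, and what should I allow for on a next step of the same kind?

Take the drawing: `C[C@@]1(CO)C[C@H:4]2[CH:8]=[N:9][C@@H:2]1[N:5]=[N:3]2>>C[C@@]1(CO)C[CH:4]=[CH:8][N:9]=[CH:2]1.[N:3]#[N:5]`. C2 and C4 are the two carbons that lose a bond to nitrogen, and each carries one hydrogen. Next to C2 stands a quaternary carbon with a methyl group and a hydroxymethyl group; next to C4 stands a methylene group, and these two neighbours are bonded to each other. The step drawn here, read from left to right, is a retro-Diels-Alder loss of dinitrogen from the bicyclic adduct of an azine and an alkene.

C2 and C4 are the bridgeheads of the reactant, joined by three bridges of two atoms each: N5 on C2 and N3 on C4, double-bonded to each other; N9 on C2 and C8 on C4, also double-bonded; and the quaternary carbon with the methylene group. The nitrogen bridge is the part that leaves: C4-N3 breaks, N5-C2 breaks, and N3-N5 becomes the triple bond of dinitrogen. The other product is a six-membered ring with N9 as its one nitrogen, where C4-C8 rises to a double bond, C2-N9 rises to a double bond and N9-C8 drops to a single bond.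

Counted from the reactant at its lowest located minimum: electronic energies, gas phase, geometries from B3LYP-D3(BJ)/def2-SVP throughout. The barrier of this step: 11.0 kcal/mol at B3LYP-D3(BJ)/def2-SVP; 12.9 kcal/mol at ωB97M-V/def2-TZVP; the move, +1.9 kcal/mol. In its class, 376 steps computed alike, the same change comes to +3.3 kcal/mol in the median and to between +2.8 kcal/mol and +3.8 kcal/mol in eight of ten: this step lies under the lower end of that span. For a next step of this class computed alike, add the class's median to its barrier at B3LYP-D3(BJ)/def2-SVP and allow 0.5 kcal/mol either way for the barrier at ωB97M-V/def2-TZVP: the sum lay that near in eight of ten or more of the steps counted. Left as it stands, this step's 11.0 kcal/mol at B3LYP-D3(BJ)/def2-SVP lies 1.9 kcal/mol from its barrier at ωB97M-V/def2-TZVP; with the median added the sum reads 14.3 kcal/mol and misses by 1.4 kcal/mol: outside the allowance. This step belongs to the 376 steps counted.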